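Start with what stands on the reacting atoms. The ketene `C[CH:9]=[C:6]=O` has a methyl group and one hydrogen on C9, and next to C9 lies C6, the central ketene carbon, which carries only its doubly bonded oxygen. The aldehyde `CC(C)(C)[CH:1]=[O:2]` has one hydrogen and a tert-butyl group on C1, so C1 is bonded directly to a quaternary carbon, and its carbonyl oxygen is O2. Neither molecule carries a formal charge as drawn. The reaction as drawn is `C[CH:9]=[C:6]=O.CC(C)(C)[CH:1]=[O:2]>>CC(C)(C)[C@@H:1]1[C@@H:9](C)[C:6](=O)[O:2]1`.

The step drawn here, read from left to right, is a [2+2] cycloaddition of a ketene with a carbonyl compound to a beta-lactone.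

Four atoms take part, two from each molecule: the ketene brings C9 and C6, the aldehyde brings C1 and O2. Two bonds form, and both run between the molecules. C9-C1 joins the methyl-bearing ketene carbon to the aldehyde carbon. C6-O2 joins the central ketene carbon to the aldehyde oxygen. C9-C6 drops to a single bond. C1-O2 drops to a single bond. The ketene oxygen stays on C6 as a carbonyl oxygen. The methyl group stays on C9, the tert-butyl group stays on C1, and each of these two carbons keeps its hydrogen. Nothing leaves, so the product holds every atom of both reactants. New in the product `C[C@H:9]1[C:6](=O)[O:2][C@@H:1]1C(C)(C)C` is a four-membered ring of C1, C9, C6 and O2, with the carbonyl on C6. C1 and C9 are now neighbouring stereocentres, and the drawing gives a definite configuration at each.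

Counted from the separated molecules: electronic energies, gas phase, geometries from B3LYP-D3(BJ)/def2-SVP throughout. 18.3 kcal/mol at B3LYP-D3(BJ)/def2-SVP, 21.1 kcal/mol at B3LYP-D3(BJ)/def2-TZVP: this step's barrier moves by +2.8 kcal/mol between the two. Over 357 steps of the class, computed alike, that change has a median of +3.0 kcal/mol; its middle eight tenths run from +2.2 kcal/mol to +4.1 kcal/mol: this step lies inside that span. A next step of this class computed alike: its barrier at B3LYP-D3(BJ)/def2-SVP plus the class's median, give or take 1.1 kcal/mol, is what to expect at B3LYP-D3(BJ)/def2-TZVP: it held in eight of ten or more of these steps. Tried on this step: 21.3 kcal/mol expected, 21.1 kcal/mol found at B3LYP-D3(BJ)/def2-TZVP: off by 0.2 kcal/mol, inside the allowance.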